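A: Begin with what the forecaster could see. It had the reactant `[H]/[N:6]=[CH:5]/[CH:2]=[N:8]\[C:9](C)(N)[C:4](=O)O`, the product `C/[C:9](N)=[N:8]\[CH:2]1[NH:6][CH:5]1[C:4](=O)O`, the bonds that change, and the method. It had no energy, no length and no bond order from any calculation.

B: Then read me the structures before any guessing.

A: C9 is a quaternary carbon. It bears a methyl group, an amino group, the carboxyl carbon C4 and the nitrogen N8. From N8 a chain runs through C2 and C5 to the terminal imine nitrogen N6. In the product the carboxyl group stands on C5, and C2, C5 and N6 make a three-membered ring.

B: Which means, bond by bond?

A: C9-C4 breaks. C4-C5 forms. C2-N6 forms and closes the small ring. C9-N8 rises to a double bond, C2-N8 drops to a single bond, and C5-N6 drops to a single bond as well.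

B: How did the forecaster get from there to a barrier?

A: The forecaster reasoned that the carboxyl carbon would leave C9 with carbanion-like character, since the amino group and N8 should both support the new double bond at C9. It thought that this carbon would then add to C5, and that N6 would swing onto C2. The forecaster pictured all three bonds partly made or broken at the same moment. A step that demanding, with a small ring to build and a carbon-carbon bond at a quaternary centre to give up, was expected to cost a great deal of energy.

B: And the place of the saddle point on the path?

A: The forecaster judged the breaking of C9-C4 and the making of C4-C5 to be alike in character, and it thought that the reward at C9 would arrive only as the bond breaks. Its guess was a central transition state. For the lengths, it expected C4-C5 to be a long forming bond, and it expected C2-N6 to be the closer contact of the two.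

B: Now the calculation. Geometry to start with.

A: The reacting atoms form a ring of six atoms at the saddle point, which has a single imaginary frequency of 515i cm-1. The optimised structure shows a C4-C5 distance of 1.91 Å at the transition state. On that bond, the forecast of 2.15 Å for C4-C5 is 0.24 Å longer than the calculated value.

B: What about the ring-closing contact?

A: There the same structure has a C2-N6 distance of 2.35 Å. The forecast of 2.05 Å for C2-N6 is 0.30 Å shorter than the calculated value.

B: And the bond that is given up?

A: It starts with a C9-C4 distance of 1.55 Å at the reactant end of the path and reaches a C9-C4 distance of 2.25 Å at the transition state.

B: Lengths are one gauge. How far have the bonds come electronically?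

A: A convention is needed for that: bond orders are Wiberg bond orders in the IAO basis and charges are IAO charges, at B3LYP-D3(BJ)/def2-SVP. By this gauge C9-C4 stands at 72% of its change in bond order at the transition state, and C4-C5 stands at 49% of its change in bond order.

B: And the closure at nitrogen?

A: C2-N6 stands at 7% of its change in bond order. The motion across the saddle point tells of the same bond: C2-N6 makes up 1% of the stretching of the three forming and breaking bonds in the imaginary mode.

B: Does the sequence along the path go the same way?

A: Along the path C4-C5 changes before C2-N6, and along the path C2-N6 lags behind C9-C4. Still, the path has a single stage.

B: Where does all this put the saddle point?

A: In the calculation the three forming and breaking bonds have made 43% of their change in bond order on average at the transition state. As to its place on the path, the blind forecast that the transition state would be central holds: the saddle point is central.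

B: Then the energies. Under what convention?

A: Throughout, the level is ωB97M-V/def2-TZVP//B3LYP-D3(BJ)/def2-SVP in the gas phase and the energies are given in electronic energy, unless something else is named; a barrier is counted from the minimum at the reactant end of the path. The two ends of the path are linked by a reaction energy in electronic energy between the minima at the two ends of the path at ωB97M-V/def2-TZVP//B3LYP-D3(BJ)/def2-SVP in the gas phase that comes to -5.6 kcal/mol.

B: How high is the climb?

A: The computed path has a barrier of 53.1 kcal/mol in electronic energy above the minimum at the reactant end of the path at ωB97M-V/def2-TZVP//B3LYP-D3(BJ)/def2-SVP in the gas phase. Against this number, the blind forecast of 45.0 kcal/mol for the barrier in electronic energy above the minimum at the reactant end of the path at ωB97M-V/def2-TZVP//B3LYP-D3(BJ)/def2-SVP in the gas phase lies 8.1 kcal/mol under the calculated value.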